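Let us start at the reactant end of the path, with the two molecules as we draw them on the board: `Fc1ccc([C:8]#[N+:5][CH2-:2])cc1.COC[C:6]#[CH:4]>>COC[C:6]1=[CH:4][C:8](c2ccc(F)cc2)=[N:5][CH2:2]1`. On the left we have a chain of three atoms, C8, N5 and C2. C8 carries the fluorophenyl ring and is drawn with a triple bond to N5, which bears a formal positive charge. C2 is a methylene end with a formal negative charge, bonded to N5. The second molecule is a terminal alkyne: C4 carries its hydrogen, C6 carries the methoxymethyl group, and C4-C6 is drawn as a triple bond. On the right we draw a five-membered ring with one nitrogen in it. Reading the labels across the arrow, two bonds form, C8-C4 and C2-C6. C4-C6 and C8-N5 are drawn as double bonds on the right, and the fluorophenyl ring and the methoxymethyl group stay on the atoms that carried them.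

What do we call this step as drawn? As drawn, from left to right, this step is a 1,3-dipolar cycloaddition of a nitrile ylide to an alkyne.

We want a measure for the two new bonds along the way. Bond orders are Wiberg bond orders in the IAO basis. We want a common scale for the energies as well. What follows is electronic energy at B3LYP-D3(BJ)/def2-SVP in the gas phase, with each barrier counted from the complex of the two partners, wherever nothing else is named.

Now we walk the path from the reactant end, with our eyes on the pairs C8 and C4, C2 and C6. 25% into the stretch of the path in which the bonds change, the electronic energy at B3LYP-D3(BJ)/def2-SVP in the gas phase stands at 8.7 kcal/mol above the complex of the two partners; C8-C4 is 2.48 Å long (bond order 0.18), C2-C6 is 2.61 Å long (0.15).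

Where does the transition state lie? The transition state comes at 30% of the stretch of the path in which the bonds change. How high does it stand? The calculation gives a barrier that comes to 8.8 kcal/mol in electronic energy above the complex of the two partners at B3LYP-D3(BJ)/def2-SVP in the gas phase. Beside that figure stands a barrier that comes to 10.7 kcal/mol in electronic energy above the complex of the two partners at ωB97M-V/def2-TZVP//B3LYP-D3(BJ)/def2-SVP in the gas phase. Is this transition state early or late? Early or late is judged here by the bond orders: on average the two forming bonds have come 18% of their way at the transition state (early under 40%, late over 60%), which makes it early; the place on the way, in per cent of the stretch, is a second measure. As for the course of the step, along the path the bonds change in one stage.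

Next we come back to the pairs C8 and C4, C2 and C6. 49% into the stretch of the path in which the bonds change, the electronic energy at B3LYP-D3(BJ)/def2-SVP in the gas phase stands at 3.3 kcal/mol above the complex of the two partners; C8-C4 is 2.23 Å long (bond order 0.47), C2-C6 is 2.25 Å long (0.45). The point at 49% of that stretch is not the path's end: its energy stands 93.5 kcal/mol above the minimum at the product end of the path. The calculation finds a reaction energy that comes to -90.2 kcal/mol in electronic energy between the minima at the two ends of the path at B3LYP-D3(BJ)/def2-SVP in the gas phase.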